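The bonds that have to change are read from the drawn reaction, `[CH:5](=[CH2:2])COc1c(-n2c3c(nc2N)cccc3)ccc(C)[c:9]1>>c1cc(-n2c(N)nc3c2cccc3)c2OC[CH:5][CH2:2][c:9]2c1C`: C2-C9 forms, and C2-C5 becomes a single bond. The drawing shows an attack of an aryl radical on an allyl group that closes a six-membered ring. The reactant carries its radical centre at C9, an aromatic ring carbon flanked by the carbon that bears the methyl group and the carbon that bears the allyl ether oxygen. C2 is the terminal methylene of the allyl group, and C5 is the inner alkene carbon, joined to the methylene next to oxygen. An amino-substituted fused heterocycle is attached through nitrogen to the aromatic carbon next to the oxygen-bearing one. In the product, the new ring holds C9, C2, C5, that methylene, the oxygen and the oxygen-bearing aromatic carbon, and C5 carries the radical centre as drawn. Two questions stay open from the drawing alone. How close do C2 and C9 come at the saddle point, and what length does C2-C5 have there? The optimised transition state has C2-C9 at 2.32 Å in the transition state and C2-C5 at 1.35 Å at the saddle. Beside it stand C2-C5 at 1.32 Å at the reactant end, C2-C5 at 1.48 Å at the product end of the path and C2-C9 at 1.51 Å at the end of the path. Now the energies: the zero is the path's first minimum, in gas-phase free energy (low modes treated after Grimme, at 298 K and 1 atm). The source of the energies and structures is OrbMol v2 (a neural network potential). How high is the climb? The computation shows a barrier of 6.9 kcal/mol. And where does the step finish? It comes out with a reaction energy that comes to -37.5 kcal/mol from start to end of the path. The barrier rests on one initial conformer. The potential approximates ωB97M-V with def2-TZVPD.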